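`C=[CH:9][CH:2](N)[C:5](=O)[NH:7]C`

The bonds of this step change in a ring of four atoms at the saddle point, C2, C5, N7 and C9, and the reaction as drawn is `C=[CH:9][CH:2](N)[C:5](=O)[NH:7]C>>N[CH:2]=[C:5]=O.C=[CH:9][NH:7]C`. A carbon-nitrogen bond forms, a carbon-carbon bond breaks, a carbon-nitrogen bond breaks and a carbon-carbon single bond becomes a double bond: this pattern the step shares with the other members of its class, steps that start from one molecule, all from two public data sets, all recomputed at one level. The sorting looks at the changing bonds and at which of them share an atom, at nothing beyond in the molecule; the members hold up to 10 non-hydrogen atoms. The reactant `C=[CH:9][CH:2](N)[C:5](=O)[NH:7]C` is a small amide of methylamine with an amino group and a vinyl group on the carbon next to the carbonyl. That carbon is C2, which carries one hydrogen, the amino group, the vinyl group through C9, and the carbonyl carbon C5. C5 bears the carbonyl oxygen and the amide nitrogen N7. N7 bears a methyl group and one hydrogen. C9 bears one hydrogen and is double-bonded to a terminal methylene carbon. Between these atoms, N7-C9 forms, C2-C9 breaks and N7-C5 breaks, so one molecule gives two. C2-C5 rises to a double bond. One product, `N[CH:2]=[C:5]=O`, is an amino ketene: C2 now bears the amino group and one hydrogen, and C5 has double bonds to both C2 and the oxygen. The other product, `C=[CH:9][NH:7]C`, is a vinyl amine, in which the vinyl group now stands on N7 through C9, beside the methyl group and the hydrogen. B3LYP-D3(BJ)/def2-SVP for energies, geometries and harmonic frequencies alike, an ideal gas at 298.15 K and 1 atm; in this class one molecule passes through the saddle point, and barriers count from the minimum at the reactant end of the path. To the electronic barrier are added the changes in zero-point energy and thermal enthalpy and the entropy term, which is minus the temperature times the change in entropy. This step's barrier: 89.0 kcal/mol in electronic energy, 87.0 kcal/mol in free energy; the correction is -2.0 kcal/mol. Among 387 steps of this class the correction runs from -3.4 kcal/mol to -0.8 kcal/mol in four cases of five, with -1.9 kcal/mol as its median; the step told here lies inside that range. The rule to carry over: electronic barrier less 1.9 kcal/mol gives the barrier in free energy, within 1.5 kcal/mol for at least four in five counted steps. For this step the median correction gives 87.1 kcal/mol, the computed barrier 87.0 kcal/mol: a gap of 0.1 kcal/mol, inside the margin.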